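Read the two molecules as drawn. In the diene `CC(=O)O[C:7]([CH:3]=[CH2:9])=[CH2:2]` the acetoxy group sits on C7, an inner carbon of the four-carbon chain; the ends C2 and C9 are both methylene carbons, and C3 carries only hydrogen. In the alkene `N#C/[CH:4]=[CH:6]/Cl` the cyano group sits on C4 and the chlorine on C6, on opposite sides of the double bond.

Which bonds must change to reach `CC(=O)O[C:7]1=[CH:3][CH2:9][C@@H:6](Cl)[C@H:4](C#N)[CH2:2]1`? C9-C6 forms and C2-C4 forms. C9-C3, C7-C2 and C6-C4 each drop to a single bond, and C3-C7 rises to a double bond. The product is a cyclohexene. The acetoxy group still stands on C7, now a carbon of the ring double bond, and the cyano-bearing C4 is joined to C2, the methylene carbon next to C7.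

What shape does the saddle point have? In the optimised structure the reacting atoms form a ring of six atoms, and the approach is endo. The saddle point and the minima on both sides were located at B3LYP-D3(BJ)/def2-SVP; every other level is a single point on those geometries.

How does the barrier of this step differ when the level is changed? A convention comes before any answer: what follows is electronic energy at B3LYP-D3(BJ)/def2-SVP in the gas phase wherever nothing else is named, with each barrier counted from the separated molecules.

What does the first of the other levels do to the barrier? For this step going from B3LYP-D3(BJ)/def2-SVP to B3LYP/6-31G(d)//B3LYP-D3(BJ)/def2-SVP, in electronic energy in the gas phase, raises the barrier, counted from the separated molecules, by 10.7 kcal/mol.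

What does the next level do, whose name differs from that of the geometry's own level in the basis set alone? Here going from B3LYP-D3(BJ)/def2-SVP to B3LYP-D3(BJ)/def2-TZVP//B3LYP-D3(BJ)/def2-SVP, in electronic energy in the gas phase, raises the barrier, counted from the separated molecules, by 4.1 kcal/mol.

And the level with another functional in the geometry's own basis set? For this saddle point going from B3LYP-D3(BJ)/def2-SVP to PBE0-D3(BJ)/def2-SVP//B3LYP-D3(BJ)/def2-SVP, in electronic energy in the gas phase, lowers the barrier, counted from the separated molecules, by 1.4 kcal/mol.

The remaining level differs in both functional and basis set: going from B3LYP-D3(BJ)/def2-SVP to ωB97X-D/def2-TZVP//B3LYP-D3(BJ)/def2-SVP, in electronic energy in the gas phase, raises the barrier, counted from the separated molecules, by 8.8 kcal/mol.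

How high, then, is the barrier itself at each of these levels? In the calculation, the barrier in electronic energy above the separated molecules in the gas phase, always with the saddle point and the minima on both sides as optimised at B3LYP-D3(BJ)/def2-SVP, comes to 13.4 kcal/mol at B3LYP-D3(BJ)/def2-SVP, 24.2 kcal/mol at B3LYP/6-31G(d), 17.6 kcal/mol at B3LYP-D3(BJ)/def2-TZVP, 12.1 kcal/mol at PBE0-D3(BJ)/def2-SVP and 22.3 kcal/mol at ωB97X-D/def2-TZVP.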